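As drawn, the six-membered ring `Cl[C:6]1=[CH:8][CH:9]=[CH:4]CC1` holds a conjugated diene that runs from C6 over C8 and C9 to C4, and its chlorine sits on C6. The partner `[CH2:1]=[CH:7]C(N)=O` has an amide group on C7 and an unsubstituted methylene end at C1. In the product `NC(=O)[C@H:7]1[CH2:1][C@@H:4]2[CH:9]=[CH:8][C@@:6]1(Cl)CC2` the bonds C6-C7 and C4-C1 are new bonds, C8-C9 rises to a double bond, and C6-C8, C9-C4 and C7-C1 each drop to a single bond. The reacting atoms form a ring of six at the transition state, which is the exo one, with the amide carbonyl group s-cis to the C7-C1 double bond.

The forecaster reasoned that the ring fixes the diene in its reactive shape, so that no conformational price would be paid. It reasoned further that the conjugated amide group makes the alkene the accepting partner. The exo approach was expected to bring the amide group near the chlorine at some cost, and the forecaster concluded that the barrier should lie somewhat above that of an unsubstituted ring diene with a simple activated alkene. The reaction energy was expected to be strongly negative, since the forecaster thought that two pi bonds are traded for two sigma bonds.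

A convention comes before any energy: unless something else is named, an energy here is an electronic energy at ωB97M-V/def2-TZVP on geometries from B3LYP-D3(BJ)/def2-SVP in the gas phase, and a barrier is counted from the separated molecules. For this saddle point the calculation gives a 16.9 kcal/mol barrier in electronic energy above the separated molecules at ωB97M-V/def2-TZVP//B3LYP-D3(BJ)/def2-SVP in the gas phase. On the height of the climb, the blind forecast of 20.0 kcal/mol for the barrier in electronic energy above the separated molecules at ωB97M-V/def2-TZVP//B3LYP-D3(BJ)/def2-SVP in the gas phase lies 3.1 kcal/mol over the calculated value. The blind forecast of -37.0 kcal/mol for the reaction energy in electronic energy between the separate, relaxed molecules of the two sides at ωB97M-V/def2-TZVP//B3LYP-D3(BJ)/def2-SVP in the gas phase lies 3.1 kcal/mol over the calculated value.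

The same saddle point can be quoted in other kinds of energy. With the vibrational ground level included, going from electronic energy to electronic energy with zero-point energy at B3LYP-D3(BJ)/def2-SVP in the gas phase raises the barrier, counted from the separated molecules, by 2.2 kcal/mol. The thermal step is next: going from electronic energy to enthalpy at B3LYP-D3(BJ)/def2-SVP in the gas phase raises the barrier, counted from the separated molecules, by 1.2 kcal/mol. The free energy of activation is the difference in free energy between the transition state and the chosen starting point, with thermal and entropic terms both included. In the harmonic treatment the computed value is a 33.1 kcal/mol barrier in free energy (harmonic, 1 atm) above the separated molecules at ωB97M-V/def2-TZVP//B3LYP-D3(BJ)/def2-SVP in the gas phase. Changing the standard state leads to a 31.2 kcal/mol barrier in free energy (harmonic, 1 M) above the separated molecules at ωB97M-V/def2-TZVP//B3LYP-D3(BJ)/def2-SVP in the gas phase.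

The level of theory is the other thing varied here, and on the geometries optimised at B3LYP-D3(BJ)/def2-SVP, the saddle point's and those of the minima on both sides, the barrier in electronic energy above the separated molecules in the gas phase comes to 8.8 kcal/mol at B3LYP-D3(BJ)/def2-SVP, 21.4 kcal/mol at B3LYP/6-31G(d), 9.0 kcal/mol at B3LYP-D3(BJ)/6-31G(d), 16.7 kcal/mol at ωB97X-D/6-311+G(d,p) and 16.9 kcal/mol at ωB97M-V/def2-TZVP. Against the geometry's own level, in electronic energy in the gas phase, the change from B3LYP-D3(BJ)/def2-SVP to B3LYP/6-31G(d)//B3LYP-D3(BJ)/def2-SVP raises the barrier, counted from the separated molecules, by 12.7 kcal/mol. With the low modes handled differently, the optimised structures yield a 33.4 kcal/mol barrier in free energy (low modes after Grimme, 1 atm) above the separated molecules at ωB97M-V/def2-TZVP//B3LYP-D3(BJ)/def2-SVP in the gas phase.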